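`CC(C)[C:8]1=[C:9](C)[CH2:5]C[CH2:3]1`

Bonds to track: H3-C3 breaks, C5-H5 breaks, H3-H5 forms. That makes two bonds lost and one made, and the two hydrogens leave as a single molecule. The reaction as drawn: `CC(C)[C:8]1=[C:9](C)[CH2:5]C[CH2:3]1>>CC(C)[C:8]1=[CH:3]C[CH:5]=[C:9]1C.[H][H]`.

As drawn, from left to right, this step is a loss of dihydrogen from a five-membered ring (a 1,4-elimination across the ring).

Reading the reactant, `C[C:9]1=[C:8](C(C)C)[CH2:3]C[CH2:5]1`, atom by atom. The ring has five atoms: C3, C8, C9, C5 and one unlabelled methylene carbon that links C5 to C3. C8 carries the isopropyl group, C9 carries the methyl group, and C8-C9 is the double bond of the ring as drawn. C3 is bonded to C8 and C5 is bonded to C9, so the two carbons that give up a hydrogen flank that double bond. Each of them holds two hydrogens as drawn, and each keeps one. H3 and H5 sit on different carbons in the reactant, with the unlabelled methylene between those carbons, and they are bonded to each other in the dihydrogen product, `[H][H]`.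

The ring product is `C[C:9]1=[CH:5]C[CH:3]=[C:8]1C(C)C`, with two double bonds in the ring. C3-C8 rises to a double bond, C9-C5 rises to a double bond, and C8-C9 drops to a single bond. The isopropyl and methyl groups stay on C8 and C9.

Now the path itself. Conventions for these notes: what follows is electronic energy at B3LYP-D3(BJ)/def2-SVP in the gas phase, with each barrier counted from the minimum at the reactant end of the path, wherever nothing else is named. Also, charges are IAO charges and bond orders are Wiberg bond orders in the IAO basis.

Look at H3-H5 beside H3-C3 and C5-H5: 25% of the way along the stretch of the path in which the bonds change, the electronic energy at B3LYP-D3(BJ)/def2-SVP in the gas phase lies 53.4 kcal/mol above the minimum at the reactant end of the path; H3-H5 measures 1.24 Å (bond order 0.20), H3-C3 measures 1.40 Å (0.67), C5-H5 measures 1.40 Å (0.67).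

Where does the transition state lie? The transition state is reached at 41% of the stretch of the path in which the bonds change.

How far have the bond changes come there? Judged by how far the bond changes have come at the transition state, 54% on average (under 40% early, over 60% late), the transition state is central; the per cent of the stretch says where it lies on the way, which is another measure.

How high is it? The calculation gives a barrier of 61.1 kcal/mol in electronic energy above the minimum at the reactant end of the path at B3LYP-D3(BJ)/def2-SVP in the gas phase. Right beside it stands a barrier of 64.9 kcal/mol in electronic energy above the minimum at the reactant end of the path at ωB97M-V/def2-TZVP//B3LYP-D3(BJ)/def2-SVP in the gas phase.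

Do C5-H5 and H3-C3 change together or one after the other? Along the path C5-H5 and H3-C3 change together.

And which of those two has come further at the transition state? At the transition state, C5-H5 and H3-C3 are about equally far along. The path has a single stage.

Look again at H3-H5, H3-C3 and C5-H5: 74% of the way along the stretch of the path in which the bonds change, the electronic energy at B3LYP-D3(BJ)/def2-SVP in the gas phase lies 51.0 kcal/mol above the minimum at the reactant end of the path; H3-H5 measures 0.78 Å (bond order 0.85), H3-C3 measures 1.92 Å (0.10), C5-H5 measures 1.92 Å (0.10). From the point at 74% of that stretch the energy has 20.1 kcal/mol yet to fall to the minimum at the product end of the path. The step as a whole comes out with a 30.9 kcal/mol reaction energy in electronic energy between the minima at the two ends of the path at B3LYP-D3(BJ)/def2-SVP in the gas phase.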